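We draw molecule A, `C1CCCC[CH:1]1[c:3]1nc(C(=O)O)[c:5]([n:7]1-[c:8]1[c:4](c(cc[cH:9]1)Cl)F)-[c:6]1cc(c(cc1)F)Cl`, and start at the carboxylic acid at one end. From there we step onto the imidazole ring, walk past the carbon that holds the cyclohexane ring, and stop at N7-C8, the bond from the imidazole nitrogen out to a benzene ring with a chlorine and a fluorine. A second benzene ring, with its own chlorine and fluorine, hangs from the neighbouring imidazole carbon. The origin of both geometries and energies is OrbMol v2, a neural network potential. We now ring the four atoms that flank the axis and read what each one carries. Around N7-C8 of molecule A, C4 bears a fluorine, C9 bears a hydrogen, C3 bears a branched alkyl carbon and C5 bears an aryl ring. Then we draw a curved arrow around the bond and follow the edges of the rings. Going through the plane brings C3 of molecule A past C9 and C5 past C4. The angle between the two ring planes of molecule A moves from about 70° through 7° at the transition state to about 80°. On the edge where C3 of molecule A faces C9, the closest contact at the transition state is H1···H9 at 1.76 Å. C5-C6 of molecule A turns as well on the way.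

Next comes molecule B, `c1c(c[cH:13][c:12](-[n:11]2[c:10](nc(C(O)(C)C)[cH:17]2)[C@H:16](c2c(cccc2Cl)Cl)C)[c:15]1F)-c1cc(S(=O)(=O)C)c(c(F)c1)CO`. We begin at the tertiary alcohol on its imidazole ring and walk across that ring to N11, where N11-C12 leads out to a benzene ring. Opposite C12, that ring holds a second benzene ring, which carries a fluorine, a hydroxymethyl group and a methyl sulfone. On the imidazole, a carbon with a methyl group and a dichlorophenyl ring hangs beside N11. Next to the axis of molecule B, C17 bears a hydrogen, C10 bears a branched alkyl carbon, C13 bears a hydrogen and C15 bears a fluorine. Going through the plane brings C10 of molecule B past C13 and C17 past C15. The twist about N11-C12 of molecule B reads 6° at the saddle point, against about 75° in the first minimum and about 70° in the second minimum. Where C10 of molecule B passes C13, H16···H13 closes to 1.98 Å at the saddle.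

Last comes molecule C, `c1cc(Cl)cc[c:23]1-[n:19]1[c:22](-[c:25]2[c:20](ccc(F)[cH:24]2)[F:18])[cH:26]nc1Cl`. We start at the chlorine on its imidazole ring, which sits between the two ring nitrogens, and walk round to C22. There C25-C22 joins a carbon of the imidazole to a benzene ring with two fluorines, whereas the axes of molecule A and molecule B each start from a ring nitrogen. Around C25-C22 of molecule C, N19 bears an aryl ring, C26 bears a hydrogen, C20 bears a fluorine and C24 bears a hydrogen. At the transition state C20 of molecule C faces C26 and C24 faces N19. At the saddle point the angle between the two ring planes of molecule C comes to 0°; it is about 40° in the first minimum and about 40° in the second minimum. On the edge where C20 of molecule C faces C26, the closest contact at the saddle point is F18···H26 at 2.19 Å. The group joined through N19-C23 of molecule C turns as well. In each the step is the passage of two joined aromatic rings through one plane.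

With all three on the board, we ask: how do the barriers rank? Numbers mean gas-phase electronic energy, measured from the first minimum. We write down a 27.1 kcal/mol barrier for molecule A. One starting conformer of each molecule was followed. Beside it go a 14.4 kcal/mol barrier for molecule B and a barrier of 2.4 kcal/mol for molecule C. The barriers rise in the order molecule C, molecule B, molecule A. We turn to the ends of the three paths. Counted from the start, the final form of molecule A is 1.6 kcal/mol higher. These molecules differ in more than the groups beside the axis. The end of molecule B lies 1.7 kcal/mol above the start. The end minus the start of molecule C comes to 0.0 kcal/mol, and the two count as level. Each molecule has one computed saddle point here, and others may exist. One last line goes under all these numbers. The potential stands in for ωB97M-V in def2-TZVPD.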